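Student: This one reactant has two channels in the data set, and both give up the same carbon-carbon bond; what separates them?

Begin with what they share. The reactant is `C=[C:6](O[C:7](N)=[O:1])[C:9]([CH3:8])=O` in both. C6 is the inner carbon of a terminal alkene; it carries a carbamate group through oxygen and an acetyl group through C9. In both channels C6-C9 breaks, and in both the reacting atoms form a ring of four at the saddle point. The difference lies in what takes the place of C9 on C6, and in where the acetyl carbon is bonded in the product.

Channel 1 reads `C=[C:6](OC(N)=O)[C:9](=O)[CH3:8]>>O=[C:9]=[CH2:8].C=[CH:6]OC(N)=O`. H8 sits on the methyl carbon C8 of the acetyl group. C8-H8 breaks and C6-H8 forms. Two molecules result, `[CH2:8]=[C:9]=O` and `C=[CH:6]OC(N)=O`. The four-membered ring is made of C6, C9, C8 and H8.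

Channel 2 reads `C=[C:6](O[C:7](N)=[O:1])[C:9](C)=O>>C=[C:6]1O[C:7]1(N)[O:1][C:9](C)=O`. Here the carbamate carbonyl takes part. C7-C6 forms and closes a three-membered ring with the bridging oxygen, and C9-O1 forms, which places the acetyl group on O1. C7-O1 drops to a single bond. One molecule results, `C=[C:6]1O[C:7]1(N)[O:1][C:9](C)=O`. The four-membered ring is made of C6, C7, O1 and C9.

What is open, then? How stretched is the shared bond at each saddle point? Which of the changing bonds has come furthest in each? How high are the two barriers?

Take the geometry of channel 1. The calculation gives 1.37 Å for C6-H8 and 1.65 Å for C8-H8 and 1.74 Å for C6-C9 at the transition state of channel 1. For the hydrogen between its two carbons, C6-H8 at the transition state of channel 1, 1.37 Å, is shorter than C8-H8, 1.65 Å. For channel 2 the calculation gives 1.77 Å for C7-C6 and 1.64 Å for C9-O1 and 2.11 Å for C6-C9 at the transition state of channel 2.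

Lengths of unlike bonds are awkward to weigh against each other, and bond orders help; the bond orders are of Wiberg's kind, in the IAO basis, at B3LYP-D3(BJ)/def2-SVP on the data set's geometries. In channel 1, C8-H8 is further along than C6-H8 at the transition state of channel 1, and at the transition state of channel 1, C6-H8 and C6-C9 are about equally far along. On average, the three forming and breaking bonds have made 51% of their change in bond order on average at the transition state of channel 1. Turning to channel 2, at the transition state of channel 2, C7-C6 is less advanced than C6-C9. There the calculation finds that the three forming and breaking bonds have made 55% of their change in bond order on average at the transition state of channel 2. On the position of the saddle points, the transition state is central in both channels. On how evenly the bonds change, the synchronicity at the transition state of channel 1, 0.78, is smaller than that at the transition state of channel 2, 0.88.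

Now the energies, with the convention stated once: unless something else is named, an energy here is an electronic energy at B3LYP-D3/TZVP in the gas phase, and a barrier is counted from the reactant as the data set optimised it on its own. The energies are the RGD1 data set's own, at B3LYP-D3/TZVP; the set assigned each saddle point to its reaction with a trained classifier and reports no path followed from any of them at a DFT level; bond orders and charges are ours, at B3LYP-D3(BJ)/def2-SVP on the data set's geometries. For the two product sides the calculation finds that the reaction energy in electronic energy at B3LYP-D3/TZVP in the gas phase (between the molecules of the two sides, each as the data set optimised it on its own) on channel 1, 24.2 kcal/mol, is lower than that on channel 2, 38.3 kcal/mol. For the barriers it finds that from channel 1 to channel 2 the barrier in electronic energy at B3LYP-D3/TZVP in the gas phase (above the reactant as the data set optimised it on its own) goes up by 1.8 kcal/mol, from 81.9 kcal/mol to 83.7 kcal/mol. By that count, channel 1 is favoured over channel 2, of the channels that the data set holds from this reactant.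

Return to the bond that both channels give up. The calculation finds that C6-C9 at the transition state of channel 1, 1.74 Å, is shorter than that bond at the transition state of channel 2, 2.11 Å. Does the C6-C9 distance at the transition state go along with the barrier in this pair? In this pair the lower barrier in electronic energy at B3LYP-D3/TZVP in the gas phase goes with the shorter C6-C9 distance at the transition state.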